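In `C/[CH:7]=[CH:4]\CC#N.C[C:2](=[O:1])[O:6][OH:5]>>C[C@@H:7]1[C@H:4](CC#N)[O:5]1.C[C:2]([OH:1])=[O:6]`, three bonds have to form, C7-O5, C4-O5 and H5-O1, and two have to break, O5-H5 and O5-O6. O5 leaves O6 and ends up on both C4 and C7, and H5 moves from O5 to O1. As drawn, C4-C7 and C2-O1 each drop to a single bond and O6-C2 rises to a double bond. That drawing is the methyl member, with `C[C:2](=[O:1])[O:6][OH:5]` as the oxygen source. The other member replaces the methyl group on C2 by a 4-chlorophenyl group, `[O:1]=[C:2]([O:6][OH:5])c1ccc(Cl)cc1`, and leaves `C/C=C\CC#N` as it is. The change sits on C2. C2 neither gains nor loses a neighbour, and it stands next to O1, which takes up H5, and O6, which parts from O5. What does the exchange do to the barrier? How far has each bond come at the transition state, and where does the step end?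

For the energies, unless the sentence names something else, read every energy as electronic energy at ωB97M-V/def2-TZVP on geometries from B3LYP-D3(BJ)/def2-SVP in the gas phase and every barrier as measured from the separated molecules. In the calculation, from the 4-chlorophenyl member to the methyl member the barrier in electronic energy above the separated molecules at ωB97M-V/def2-TZVP//B3LYP-D3(BJ)/def2-SVP in the gas phase goes up by 1.7 kcal/mol, from 22.4 kcal/mol to 24.1 kcal/mol.

Each transition state can now be read bond by bond, and by bond order is meant the Wiberg bond order in the IAO basis, at B3LYP-D3(BJ)/def2-SVP. O6 is bonded to C2. The bond to take up now is O5-O6. How does it stand against the hydrogen transfer? O5-O6 is further along than H5-O1 at the transition state of the 4-chlorophenyl member, and at the transition state of the 4-chlorophenyl member, O5-O6 is further along than O5-H5. At the transition state of the methyl member, H5-O1 is less advanced than O5-O6, and O5-O6 is further along than O5-H5 at the transition state of the methyl member. And against C7-O5? At the transition state of the 4-chlorophenyl member, C7-O5 is less advanced than O5-O6, and at the transition state of the methyl member, O5-O6 is further along than C7-O5.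

O1 is the other oxygen on C2. What are the two distances around H5? H5-O1 at the transition state of the 4-chlorophenyl member, 1.60 Å, is longer than O5-H5, 1.01 Å, and O5-H5 at the transition state of the methyl member, 1.02 Å, is shorter than H5-O1, 1.58 Å. In terms of progress, at the transition state of the 4-chlorophenyl member, H5-O1 and O5-H5 are about equally far along.

O5 ends on both alkene carbons, C4 and C7. How long are these two contacts? C7-O5 at the transition state of the 4-chlorophenyl member, 2.21 Å, is longer than C4-O5, 1.99 Å, and C4-O5 at the transition state of the methyl member, 1.97 Å, is shorter than C7-O5, 2.21 Å. How do they stand against the hydrogen transfer? C4-O5 is further along than H5-O1 at the transition state of the 4-chlorophenyl member, and C4-O5 is further along than H5-O1 at the transition state of the methyl member. C4-O5 is further along than O5-H5 at the transition state of the 4-chlorophenyl member, and at the transition state of the methyl member, O5-H5 is less advanced than C4-O5. For C7-O5, the reference is O5-H5: at the transition state of the 4-chlorophenyl member, O5-H5 is less advanced than C7-O5, and C7-O5 is further along than O5-H5 at the transition state of the methyl member.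

Setting the two members side by side, the two members are about the same in the C7-O5 distance, the C4-O5 distance, the H5-O1 distance, the O5-H5 distance, the O5-O6 distance, the mean share of their change in bond order that the several forming and breaking bonds have made and the synchronicity, all at the transition state. As to the place on the path, the transition state is early in both members.

Where does the step end, with the ring closed and O1 carrying the former H5? Counted for both sides of the equation, the reaction energy in electronic energy between the separate, relaxed molecules of the two sides at ωB97M-V/def2-TZVP//B3LYP-D3(BJ)/def2-SVP in the gas phase for the 4-chlorophenyl member, -53.0 kcal/mol, and that for the methyl member, -52.0 kcal/mol, are about the same. A last look goes to the method that supplied the geometries: the barrier in electronic energy above the separated molecules at B3LYP-D3(BJ)/def2-SVP in the gas phase for the 4-chlorophenyl member, 11.0 kcal/mol, is lower than that for the methyl member, 12.1 kcal/mol.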